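The question: which bonds change when a three-atom chain of one carbon and two nitrogens meets an alkyne bearing an ester group, and how high is the barrier of that step?

In `[CH:4]#[N+:9][NH-:6].CCOC(=O)[C:5]#[CH:7]>>CCOC(=O)[c:5]1[nH:6][n:9][cH:4][cH:7]1`, C4 carries one hydrogen and a triple bond to N9, N9 bears the formal positive charge, and N6, bound to N9, bears one hydrogen and the formal negative charge. In the other reactant C5 carries the ester group, whose ethyl end stands on oxygen, and C7, at the other end of the triple bond, carries one hydrogen. Each reactant thus offers two ends: C4 and N6 on the chain, C5 and C7 on the alkyne.

The product shows how these ends pair. N6 ends up bound to C5, and C4 ends up bound to C7. The ester group therefore stands on the ring carbon directly bound to the nitrogen that bears hydrogen. The ring of the product has five members, three carbons and two nitrogens. N9 stands between C4 and N6 in that ring, and it bears no hydrogen. C4 and C7 each keep their one hydrogen, and N6 keeps its own. The formal charges of the chain are absent from the product, which is drawn neutral. The ester group and its ethyl end are drawn unchanged on both sides, so no bond of theirs changes.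

Two new bonds must therefore form: C4-C7 and N6-C5. C4-N9 and C7-C5 are triple in the reactants and are ring bonds in the product. At the saddle point of this step the reacting atoms form a ring of five atoms, in the sequence C4, N9, N6, C5, C7. What remains is the height of the barrier.

No structure was relaxed in a solvent: each number there rests on single points at the gas-phase geometries and is set against the gas phase; energies are electronic, at B3LYP-D3(BJ)/def2-SVP, the barrier counted from the complex of the two partners; 0.5 kcal/mol or less counts as about the same. For this step the calculation gives a barrier of 9.9 kcal/mol in the gas phase. With the conductor-like model, acetonitrile lowers the barrier by 1.6 kcal/mol; toluene lowers it by 0.8 kcal/mol. With SMD, acetonitrile lowers the barrier by 1.8 kcal/mol; toluene lowers it by 1.0 kcal/mol. For each solvent the two continuum models, the conductor-like one and SMD, give barriers within 0.5 kcal/mol of each other. The charges are IAO charges. The labelled atoms are the carbon C4, the nitrogens N9 and N6, and the alkyne carbons C5 and C7; C4-C7 and N6-C5 form at them, and the triple bonds C4-N9 and C7-C5 each drop to a double bond of the ring. At the transition state the labelled atoms bear 0.19 e less charge, signs aside, than at the reactant end of the path. In every 100 steps computed alike whose labelled atoms bear over 0.10 e less charge, signs aside, at the transition state, acetonitrile in the conductor-like model lowers the barrier in 30, raises it in 35 and leaves it about the same in 35: this step belongs to the 30 with the lower barrier; in SMD acetonitrile lowers this step's barrier.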